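Which bonds have to be made and broken in `ON[C:1](C[CH2:4][CH2:2][NH2:6])=[O:5]>>ON[C:1]1([OH:5])C[CH2:4]1.[NH:6]=[CH2:2]`?

Sorted by what happens to the bonds, this step stands with steps that start from one molecule, from a public data set, recomputed alike, in which likewise a carbon-carbon bond forms, a hydrogen-oxygen bond forms, a carbon-carbon bond breaks, a hydrogen-nitrogen bond breaks, a carbon-nitrogen single bond becomes a double bond and a carbon-oxygen double bond becomes a single bond. The class takes in which changing bonds share an atom and leaves out all else in a structure; in size the members go up to 10 non-hydrogen atoms.

C4-C1 and O5-H6 have to form, and C2-C4 and N6-H6 have to break. C2-N6 rises to a double bond, and C1-O5 drops to a single bond.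

What is the starting molecule? In `[NH2:6][CH2:2][CH2:4]C[C:1](=[O:5])NO` a straight chain of four carbons carries a nitrogen at each end. C1 is the carbonyl carbon of that chain: it bears O5 as its carbonyl oxygen and an amide nitrogen that carries a hydroxyl group. C2 stands at the other end and bears N6, a primary amino group, with H6 as one of the two hydrogens on N6. C4 is the methylene bonded to C2, and one unlabelled methylene links C4 to C1.

How are the reacting atoms placed in the drawing? C4 and C1 are separated by the unlabelled methylene, and N6 and O5 stand at opposite ends of the chain.

What comes out? The step gives two molecules. `ON[C:1]1([OH:5])C[CH2:4]1` has a new three-membered carbon ring, made up of C1, C4 and the unlabelled methylene, and C1 now bears a hydroxyl group beside its nitrogen. `[CH2:2]=[NH:6]` is an imine, with C2 as its methylene end and N6 now bearing a single hydrogen.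

Geometries from B3LYP-D3(BJ)/def2-SVP; on them electronic energies in the gas phase, barriers from the minimum at the reactant end of the path.

From M06-2X/def2-TZVP to ωB97M-V/def2-TZVP this step's barrier goes from 81.9 kcal/mol to 84.2 kcal/mol: by +2.3 kcal/mol. For that change the class's median is +0.2 kcal/mol over 60 steps computed alike; eight of ten lie between -0.9 kcal/mol and +2.9 kcal/mol; this step lies inside that span. The class's median move is small, +0.2 kcal/mol, so it is the allowance that counts; what carries over to a next step computed alike is the barrier at M06-2X/def2-TZVP plus the class's median, with an allowance of 2.7 kcal/mol, as an estimate of the barrier at ωB97M-V/def2-TZVP: the sum lay that near in eight of ten or more of the steps counted. With nothing added this step's barrier at M06-2X/def2-TZVP lies 2.3 kcal/mol from the one at ωB97M-V/def2-TZVP; the class's median brings it to 82.1 kcal/mol, which is 2.1 kcal/mol off: within the allowance. This step is one of the 60 steps counted.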